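`C[CH:8]=[N+:9]=[N-:1].CC(C)[C:7]#[C:3]C`

Five atoms make up the ring at the saddle point of this reaction, C8, N9, N1, C7 and C3: `C[CH:8]=[N+:9]=[N-:1].CC(C)[C:7]#[C:3]C>>CC(C)[C:7]1=[C:3](C)[C@H:8](C)[N:9]=[N:1]1`. On the left stands the diazo compound `C[CH:8]=[N+:9]=[N-:1]`, whose end carbon C8 carries a methyl group and a hydrogen. Beside it is the alkyne `C[C:3]#[C:7]C(C)C`, with an isopropyl group on C7 and a methyl group on C3. Reading the product `C[C:3]1=[C:7](C(C)C)[N:1]=[N:9][C@H:8]1C` against these two, C8-C3 forms and N1-C7 forms. C8-N9 drops to a single bond, and C3-C7 drops to a double bond. The carbon with the isopropyl group therefore ends up bonded to nitrogen, and the carbon with the methyl group ends up bonded to the carbon that came from the diazo compound.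

The step drawn here, read from left to right, is a 1,3-dipolar cycloaddition of a diazo compound to an alkyne.

A synthetic chemist wants plain answers from a calculation on this step. How high is the climb from the two separate molecules, how much energy comes out on the way to the product, and how far do those numbers differ from level to level? The saddle point and the minima on both sides were optimised at B3LYP-D3(BJ)/def2-SVP, and every other level here is a single point on those structures. Unless the sentence names something else, read every energy as electronic energy at B3LYP-D3(BJ)/def2-SVP in the gas phase and every barrier as measured from the separated molecules. The calculation finds a 13.9 kcal/mol barrier at B3LYP-D3(BJ)/def2-SVP in the gas phase, in electronic energy, above the separated molecules for this step. For the whole step it gives a -55.6 kcal/mol reaction energy at B3LYP-D3(BJ)/def2-SVP in the gas phase, in electronic energy, between the separate, relaxed molecules of the two sides.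

What happens to the climb when the basis set is swapped and the level becomes B3LYP-D3(BJ)/6-31G(d)? That single point carries a 12.5 kcal/mol barrier at B3LYP-D3(BJ)/6-31G(d)//B3LYP-D3(BJ)/def2-SVP in the gas phase, in electronic energy, above the separated molecules. The whole step there comes to a -59.1 kcal/mol reaction energy at B3LYP-D3(BJ)/6-31G(d)//B3LYP-D3(BJ)/def2-SVP in the gas phase, in electronic energy, between the separate, relaxed molecules of the two sides. In electronic energy in the gas phase, the change from B3LYP-D3(BJ)/def2-SVP to B3LYP-D3(BJ)/6-31G(d)//B3LYP-D3(BJ)/def2-SVP lowers the barrier, counted from the separated molecules, by 1.4 kcal/mol.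

Next the basis set of the geometry's own level comes back and a new functional takes over. What does PBE0-D3(BJ)/def2-SVP give? The climb comes out as a 13.6 kcal/mol barrier at PBE0-D3(BJ)/def2-SVP//B3LYP-D3(BJ)/def2-SVP in the gas phase, in electronic energy, above the separated molecules. For the whole step this single point has a -64.0 kcal/mol reaction energy at PBE0-D3(BJ)/def2-SVP//B3LYP-D3(BJ)/def2-SVP in the gas phase, in electronic energy, between the separate, relaxed molecules of the two sides. In electronic energy in the gas phase, the change from B3LYP-D3(BJ)/def2-SVP to PBE0-D3(BJ)/def2-SVP//B3LYP-D3(BJ)/def2-SVP moves the barrier, counted from the separated molecules, by 0.3 kcal/mol: the two values count as about the same.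

The last level changes functional and basis set in one go. What does M06-2X/def2-TZVP give on these structures? Here the climb stands at a 19.0 kcal/mol barrier at M06-2X/def2-TZVP//B3LYP-D3(BJ)/def2-SVP in the gas phase, in electronic energy, above the separated molecules. The whole step comes to a -53.0 kcal/mol reaction energy at M06-2X/def2-TZVP//B3LYP-D3(BJ)/def2-SVP in the gas phase, in electronic energy, between the separate, relaxed molecules of the two sides. In electronic energy in the gas phase, the change from B3LYP-D3(BJ)/def2-SVP to M06-2X/def2-TZVP//B3LYP-D3(BJ)/def2-SVP raises the barrier, counted from the separated molecules, by 5.1 kcal/mol.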